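The azide `C=CC[N:8]=[N+:2]=[N-:3]` carries an allyl group on N8, and N2 stands between N8 and the terminal nitrogen N3. Its partner `C[C:5](C)=[CH:6]CC#N` has a double bond, C5-C6, with unlike ends: C5 bears two methyl groups, while C6 bears one hydrogen and a cyanomethyl group. The step as drawn joins the two molecules: `C=CC[N:8]=[N+:2]=[N-:3].C[C:5](C)=[CH:6]CC#N>>C=CC[N:8]1[N:2]=[N:3][C@@H:6](CC#N)[C:5]1(C)C`. As drawn, from left to right, this step is a 1,3-dipolar cycloaddition of an azide to an alkene.

Two bonds form, N8-C5 and N3-C6. The carbon with the two methyl groups thus becomes attached to the nitrogen with the allyl group, and the carbon with the cyanomethyl group becomes attached to the terminal nitrogen. N8-N2 drops to a single bond, and C5-C6 drops to a single bond. The double bond of the allyl group and the cyano group appear unchanged on both sides of the drawing.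

The saddle point and the minima on both sides were optimised at B3LYP-D3(BJ)/def2-SVP, and each further level is a single point on those geometries. How high is the barrier at the level of the optimisation? What do the single points give, and how far do their barriers stand from that first value? The level is B3LYP-D3(BJ)/def2-SVP in the gas phase, the energies are given in electronic energy and a barrier is counted from the separated molecules, unless something else is named.

The climb to the saddle point comes out as a barrier of 11.6 kcal/mol above the separated molecules, in electronic energy at B3LYP-D3(BJ)/def2-SVP in the gas phase. With the functional exchanged and the basis set kept, the first single point yields a barrier of 11.9 kcal/mol above the separated molecules, in electronic energy at PBE0-D3(BJ)/def2-SVP//B3LYP-D3(BJ)/def2-SVP in the gas phase. The second single point retains that functional with a further basis set and assigns the step a barrier of 17.2 kcal/mol above the separated molecules, in electronic energy at PBE0-D3(BJ)/def2-TZVP//B3LYP-D3(BJ)/def2-SVP in the gas phase.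

Now the two sides of the step. The optimised structures give a -30.6 kcal/mol reaction energy between the separate, relaxed molecules of the two sides, in electronic energy at B3LYP-D3(BJ)/def2-SVP in the gas phase. For the first single point, the calculation arrives at a -37.9 kcal/mol reaction energy between the separate, relaxed molecules of the two sides, in electronic energy at PBE0-D3(BJ)/def2-SVP//B3LYP-D3(BJ)/def2-SVP in the gas phase. The second single point yields a -32.0 kcal/mol reaction energy between the separate, relaxed molecules of the two sides, in electronic energy at PBE0-D3(BJ)/def2-TZVP//B3LYP-D3(BJ)/def2-SVP in the gas phase.

How far does each single-point barrier stand from the barrier at the level of the optimisation? From B3LYP-D3(BJ)/def2-SVP to PBE0-D3(BJ)/def2-SVP//B3LYP-D3(BJ)/def2-SVP the barrier, counted from the separated molecules, moves by 0.3 kcal/mol: the two values count as about the same; both barriers are in electronic energy in the gas phase. Then, for the second single point, from B3LYP-D3(BJ)/def2-SVP to PBE0-D3(BJ)/def2-TZVP//B3LYP-D3(BJ)/def2-SVP the barrier, counted from the separated molecules, rises by 5.6 kcal/mol; both barriers are in electronic energy in the gas phase.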